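The open chain `C/[C:1](N)=[C:6](C)\[C:7](O)=[CH:8]/N` is a run of four carbons, C1, C6, C7 and C8, drawn with double bonds at both ends and a single bond in the middle. C1 carries a methyl group and an amino group, C6 a methyl group, C7 a hydroxyl group, and C8 an amino group and one hydrogen. The product `C[C:6]1=[C:7](O)[CH:8](N)[C:1]1(C)N` holds the same four carbons in a four-membered ring. To get there, C1-C8 forms. C7-C8 drops to a single bond, and C6-C1 drops to a single bond. C7-C6 rises to a double bond. The reacting atoms at the transition state make a ring of four atoms.

From the structures alone, the forecaster reasoned that the amino and hydroxyl groups stabilize the conjugated open chain. It reasoned that this conjugation would be destroyed on closure, since C1 and C8 become saturated. The forecaster concluded that the closure should cost energy overall and that the transition state should therefore look like the ring. The forecaster judged such closures to be among the difficult pericyclic steps, and it expected the methyl groups and the rotating end groups to add to the barrier. With a single new bond and a single reorganization of the pi system, the forecaster expected no intermediate along the way.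

Two conventions come before the numbers. For the energies, the level is B3LYP-D3(BJ)/def2-SVP in the gas phase and the energies are given in electronic energy, unless something else is named; a barrier is counted from the minimum at the reactant end of the path. For the bonds, by bond order is meant the Wiberg bond order in the IAO basis, by charge the IAO charge.

The place to look along the path is the gap between the two chain ends, C1 and C8. Where the bond changes set in, the calculation gives the following position of the ends: at 2% of the stretch of the path in which the bonds change the electronic energy at B3LYP-D3(BJ)/def2-SVP in the gas phase is 21.2 kcal/mol above the minimum at the reactant end of the path, with C1-C8 at 2.78 Å (bond order 0.09). The next thing to look at is the top of the profile, and how much of a bond lies between the two ends there. According to the calculation, at 57% of that stretch the energy is 39.4 kcal/mol, with C1-C8 at 2.25 Å (bond order 0.40). On the location of this point among the bond changes: the blind forecast that the transition state would be late does not hold: judged by how far the bond changes have come, the transition state is central. On the form of the profile: the forecast that the path would run in one stage holds: the path runs in one stage.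

What remains is the height of the climb. The calculation gives a barrier of 39.4 kcal/mol in electronic energy above the minimum at the reactant end of the path at B3LYP-D3(BJ)/def2-SVP in the gas phase. A single-point energy on the same geometries gives a barrier of 41.7 kcal/mol in electronic energy above the minimum at the reactant end of the path at ωB97M-V/def2-TZVP//B3LYP-D3(BJ)/def2-SVP in the gas phase. On the height: the blind forecast of 38.0 kcal/mol for the barrier in electronic energy above the minimum at the reactant end of the path at B3LYP-D3(BJ)/def2-SVP in the gas phase came out 1.4 kcal/mol too low, which counts as a hit.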